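Start with the two reactants as drawn, `[CH2:8]=[CH:3][O:2][C@@H:4]([CH:9]=[CH2:7])c1ccncc1` and `[CH2:8]=[CH:3][O:2][C@H:4]([CH:9]=[CH2:7])C(=O)CC`. Each has a vinyl group on O2, made up of C3 and C8. O2 sits on C4, and C4 also carries a second vinyl group, made up of C9 and C7. The two molecules differ only in the third group on C4: a 4-pyridyl ring in one member, a propanoyl group in the other. That puts the change directly on a reacting atom. O2-C4 breaks and C8-C7 forms, and the reacting atoms form a ring of six atoms, in a boat shape, in both members. In the product C3 carries a double bond to O2 and C4 carries a double bond to C9, with the varied group still on C4, while C3-C8 and C9-C7 have dropped to single bonds.

The forecaster reasoned that both groups would conjugate with the forming C4-C9 double bond. It also reasoned that C4 would become electron deficient as the oxygen left. The forecaster argued that an aryl ring should support such a carbon by conjugation, with the ring nitrogen too distant for much inductive pull; that is probably mistaken for this ring, whose para nitrogen makes it electron withdrawing and a poor donor. It reasoned that the propanoyl group would also drain electron density from that carbon and undo part of its conjugative gain. The forecaster expected the 4-pyridyl member to have the lower barrier; it judged that the shared boat would leave the substituent as the only lever on the gap.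

Unless something else is named, an energy here is an electronic energy at ωB97M-V/def2-TZVP on geometries from B3LYP-D3(BJ)/def2-SVP in the gas phase, and a barrier is counted from the reactant at its lowest located minimum. The order of the two barriers: the blind forecast that the 4-pyridyl member would have the lower barrier holds: the barrier in electronic energy above the reactant at its lowest located minimum at ωB97M-V/def2-TZVP//B3LYP-D3(BJ)/def2-SVP in the gas phase for the 4-pyridyl member, 35.8 kcal/mol, is lower than that for the propanoyl member, 36.9 kcal/mol. The blind forecast of 2.0 kcal/mol for the gap by which the 4-pyridyl member would lie below the other, both barriers taken in electronic energy above the reactant at its lowest located minimum at ωB97M-V/def2-TZVP//B3LYP-D3(BJ)/def2-SVP in the gas phase, came out 0.9 kcal/mol too large, which counts as a hit. The barrier in electronic energy above the reactant at its lowest located minimum at ωB97M-V/def2-TZVP//B3LYP-D3(BJ)/def2-SVP in the gas phase of the propanoyl member lies 1.1 kcal/mol above that of the 4-pyridyl member.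

Now to the two transition states. By bond order is meant the Wiberg bond order in the IAO basis, by charge the IAO charge, at B3LYP-D3(BJ)/def2-SVP. The varied group stands on C4. The bond to ask about next is O2-C4, set against the new bond C8-C7. At the transition state of the 4-pyridyl member, O2-C4 is further along than C8-C7, and at the transition state of the propanoyl member, C8-C7 is less advanced than O2-C4. As for the place on the path, the transition state is central in both members. Across the rest of the reacting atoms, the two members are about the same in the mean share of their change in bond order that the two forming and breaking bonds have made, the charge on C8, the charge on O2, the charge on C7 and the synchronicity, all at the transition state. On C4 itself, the charge on C4 at the transition state of the 4-pyridyl member, 0.01 e, is more positive than that at the transition state of the propanoyl member, -0.05 e. Where the step ends, the reaction energy in electronic energy between the separate, relaxed molecules of the two sides at ωB97M-V/def2-TZVP//B3LYP-D3(BJ)/def2-SVP in the gas phase for the 4-pyridyl member, -19.8 kcal/mol, and that for the propanoyl member, -19.1 kcal/mol, are about the same. One more pair of barriers closes the comparison: the barrier in electronic energy above the reactant at its lowest located minimum at B3LYP-D3(BJ)/def2-SVP in the gas phase for the 4-pyridyl member, 28.1 kcal/mol, and that for the propanoyl member, 28.4 kcal/mol, are about the same.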